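In the step `C[C@H:7]1C[NH:5][C@H]1C#N>>C[C-:7]1C[NH2+:5][C@H]1C#N`, C7 carries a methyl group and H7, N5 carries one hydrogen of its own, and the ring carbon bonded to both of them carries the cyano group. A class here gathers steps in which the same bonds change; in this step a hydrogen-nitrogen bond forms and a carbon-hydrogen bond breaks; its fellow members are steps that start from one molecule, from two public data sets, recomputed here. In the steps of one class the same bonds change and the same ones share an atom; the members have at most 9 non-hydrogen atoms.

What kind of molecule is the reactant? It is a neutral, saturated four-membered ring of three carbons and one nitrogen, a secondary amine with its nitrogen inside the ring. A methylene carbon links C7 and N5 on the other side of the ring. These two atoms stand opposite each other and share no bond, and C7 has three carbon neighbours.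

Which bonds change? C7-H7 breaks and N5-H7 forms in the same step, with H7 passing from carbon to nitrogen within the one molecule. No second molecule and no added base appears in the drawing.

What is new in the product? C7 now bears no hydrogen and carries a formal negative charge. N5 now holds two hydrogens and carries a formal positive charge. The two formal charges sit in one ring, and the molecule as a whole is neutral.

Electronic energies in the gas phase, barriers from the minimum at the reactant end of the path; both levels on geometries from B3LYP-D3(BJ)/def2-SVP.

Between B3LYP-D3(BJ)/def2-SVP and ωB97M-V/def2-TZVP this step's barrier moves by +0.3 kcal/mol: from 79.6 kcal/mol to 79.9 kcal/mol. Over 223 steps of the class, computed alike, that change has a median of -0.8 kcal/mol; its middle eight tenths run from -2.2 kcal/mol to +1.9 kcal/mol: this step lies inside that span. Between B3LYP-D3(BJ)/def2-SVP and ωB97M-V/def2-TZVP the class moves by -0.8 kcal/mol in the median, less than the scatter around it: what counts on a next step of this class computed alike is the allowance, 2.7 kcal/mol around the barrier at B3LYP-D3(BJ)/def2-SVP with the median added: it held in eight of ten or more of these steps. Left as it stands, this step's 79.6 kcal/mol at B3LYP-D3(BJ)/def2-SVP lies 0.3 kcal/mol from its barrier at ωB97M-V/def2-TZVP; adding the median gives 78.8 kcal/mol and leaves 1.1 kcal/mol: within the allowance; for this one step adding the median widens the miss. The 223 steps counted include this step.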